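In `CC(=O)[N-:7]/[N+:9](C)=[N:1]/C.c1csc([C:8]#[CH:4])c1>>CC(=O)[N:7]1[N:9](C)[N:1](C)[CH:4]=[C:8]1c1cccs1`, the groups on and next to the reacting atoms can be read straight from the drawing. N7 carries an acetyl group, so a carbonyl carbon stands right beside it, and it also carries the negative charge. N9, the middle atom of the three-nitrogen chain, has a methyl group and the positive charge. N1, at the other end of the chain, has a methyl group of its own. N9 is joined to N1 by a double bond and to N7 by a single bond. The second molecule is a thiophene with a two-carbon arm that contains a triple bond. C8 is the inner carbon of that arm, attached to the ring carbon next to sulfur, and C4 is the outer carbon, with one hydrogen on it. In this step the two end nitrogens of the chain add across the triple bond: N1-C4 forms at one end and N7-C8 forms at the other. N1-N9 drops to a single bond, and C4-C8 drops to a double bond. The product has a new ring of five atoms, three nitrogens in a row and two carbons, and the formal charges of the chain are gone.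

We have computed 47 reactions of this reaction's class ourselves and counted them into a card (a summary in numbers, counted over reactions of one class); as drawn, each of them is a 1,3-dipolar cycloaddition of an azimine to an alkyne; all of them pair an azimine that bears methyl groups on its middle nitrogen and one end nitrogen and a group on the other, with a terminal alkyne; for each the path counted is the one that bonds the substituted carbon of the alkyne to the end nitrogen of the dipole that bears no methyl group; each holds 15 to 19 non-hydrogen atoms in all. Electronic energies throughout, at ωB97M-V/def2-TZVP//B3LYP-D3(BJ)/def2-SVP in the gas phase; barriers are measured from the separated molecules. The card's barriers have a median of 15.1 kcal/mol; eight of ten lie between 11.3 kcal/mol and 17.7 kcal/mol. On its own members, one left out at a time, the card's estimate errs by 2.4 kcal/mol on the mean and stays within two kcal/mol for 51% of them. For this reaction, left out of the count, the card says 15.2 kcal/mol. This reaction's calculated barrier is 14.8 kcal/mol. Against the card's middle eight tenths this barrier lies inside the span. The estimate stands 0.4 kcal/mol too high, which is smaller than the 2.4 kcal/mol that the card errs by on the mean. At the saddle point, the card has N1-C4 between 1.96 Å and 2.06 Å in eight of ten reactions and estimates 2.02 Å; calculated: 1.95 Å; the card has N7-C8 between 2.24 Å and 2.46 Å in eight of ten reactions and estimates 2.33 Å; calculated: 2.48 Å. Of the two forming bonds, estimate and calculation have the same one as the longer: N7-C8.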